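`[H]/N=[C:7](/CN)[C:5](=[O:9])[NH:6]O`

On the drawing, C7 is an imine carbon: it carries a doubly bonded nitrogen with one hydrogen on it, an aminomethyl group and the carbonyl carbon C5. C5 carries the carbonyl oxygen O9 and is bonded to N6. N6 carries one hydrogen and a hydroxy group, and the reactant is an amide with that hydroxy group on its nitrogen. Neither C5 nor C7 has a hydrogen of its own. The step as drawn is `[H]/N=[C:7](/CN)[C:5](=[O:9])[NH:6]O>>[O+:9]#[C-:5].[H]/N=[C:7](/CN)[NH:6]O`. A carbon-nitrogen bond forms, a carbon-carbon bond breaks, a carbon-nitrogen bond breaks and a carbon-oxygen double bond becomes a triple bond: this pattern the step shares with the other members of its class, steps that start from one molecule, all from a public data set, all recomputed at one level. Of a structure only the changing bonds, and which of them have an atom in common, decide on membership; 10 non-hydrogen atoms is the largest member's size. The reactant is one open-chain molecule, and its carbonyl unit of C5 and O9 stands between C7 and N6, joined to each by a single bond. C5-C7 breaks and N6-C5 breaks, so C5 ends up bonded to O9 alone. C5-O9 rises to a triple bond, and this unit comes off as carbon monoxide, drawn with a positive charge on O9 and a negative charge on C5. N6-C7 forms, a new bond between the two atoms that had C5 between them. At the saddle point C5, N6 and C7 make a ring of three atoms, with O9 outside that ring. In the other product C7 carries two nitrogens, the doubly bonded one and N6, and the carbonyl group is gone. In this class one molecule passes through the saddle point; level, geometries and harmonic frequencies: B3LYP-D3(BJ)/def2-SVP; an ideal gas, 298.15 K, 1 atm; barriers count from the minimum at the reactant end of the path. Zero-point energy, thermal enthalpy and entropy all change on the way up; the first two changes, and minus the temperature times the third, make the electronic barrier a free energy of activation. This step's barrier: 72.7 kcal/mol in electronic energy, 69.9 kcal/mol in free energy; the correction is -2.8 kcal/mol. Among 61 steps of this class the correction runs from -3.4 kcal/mol to -1.4 kcal/mol in four cases of five, with -2.4 kcal/mol as its median; the step told here lies inside that range. To estimate a further step of this class, take 2.4 kcal/mol off its electronic barrier and expect to be within 1.0 kcal/mol, as for at least four in five counted steps. Tried on this step: 72.7 kcal/mol with 2.4 kcal/mol taken off comes to 70.3 kcal/mol; the calculation gives 69.9 kcal/mol: 0.4 kcal/mol off, inside the margin.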